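`C[C:6](C)=[N+:9]=[N-:8].COC(=O)CC[C:1]#[CH:4]`

Two bonds have to be made here, C6-C4 and N8-C1, and the reaction as drawn is `C[C:6](C)=[N+:9]=[N-:8].COC(=O)CC[C:1]#[CH:4]>>COC(=O)CC[C:1]1=[CH:4][C:6](C)(C)[N:9]=[N:8]1`. As drawn, from left to right, this step is a 1,3-dipolar cycloaddition of a diazo compound to an alkyne.

Start with the left side. In the diazo compound `C[C:6](C)=[N+:9]=[N-:8]`, C6 carries two methyl groups and is joined to N9, and N9 is joined to the terminal nitrogen N8. N9 bears the formal positive charge and N8 the formal negative one. In the alkyne `[CH:4]#[C:1]CCC(=O)OC`, C4 is the terminal carbon and holds one hydrogen, while C1 is the inner carbon and holds a two-carbon chain that ends in the ester group.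

Now the right side. The product `COC(=O)CC[C:1]1=[CH:4][C:6](C)(C)[N:9]=[N:8]1` holds a five-membered ring. In it, C6 is joined to C4 and still has both methyl groups, and N8 is joined to C1, which still has the chain with the ester group. C6-N9 drops to a single bond. C4-C1, drawn triple on the left, is drawn double on the right.

Before planning around this step I want two things from the calculation: the height of the barrier and the energy given back. Here energies are given in electronic energy at B3LYP-D3(BJ)/def2-SVP in the gas phase and a barrier is counted from the complex of the two partners, unless something else is named. Also, the bond orders are of Wiberg's kind, in the IAO basis.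

The atoms to watch on the way are C6 and C4, and N8 and C1. 25% into the stretch of the path in which the bonds change, the electronic energy at B3LYP-D3(BJ)/def2-SVP in the gas phase stands at 14.7 kcal/mol above the complex of the two partners; C6-C4 is 2.27 Å long (bond order 0.24), N8-C1 is 2.44 Å long (0.18).

Where does the transition state lie? The transition state comes at 28% of the stretch of the path in which the bonds change.

How far have the bond changes come at that point? Judged by how far the bond changes have come at the transition state, 25% on average (under 40% early, over 60% late), the transition state is early; the per cent of the stretch says where it lies on the way, which is another measure.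

How high is the barrier? The calculation gives a 14.9 kcal/mol barrier above the complex of the two partners, in electronic energy at B3LYP-D3(BJ)/def2-SVP in the gas phase. Beside it stands a 16.0 kcal/mol barrier above the complex of the two partners, in electronic energy at ωB97M-V/def2-TZVP//B3LYP-D3(BJ)/def2-SVP in the gas phase.

Along the path the bonds change in one stage.

The bonds to read next are again C6-C4 and N8-C1. 97% into the stretch of the path in which the bonds change, the electronic energy at B3LYP-D3(BJ)/def2-SVP in the gas phase stands at 41.8 kcal/mol below the complex of the two partners; C6-C4 is 1.55 Å long (bond order 0.98), N8-C1 is 1.60 Å long (0.95). At 97% of that stretch the path is not yet at its end: the energy there lies 8.1 kcal/mol above the minimum at the product end of the path. The step comes with a reaction energy that comes to -49.9 kcal/mol between the minima at the two ends of the path, in electronic energy at B3LYP-D3(BJ)/def2-SVP in the gas phase.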